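The forecaster had the structures, the bonds that change, the level and the medium. It had no number from the calculation: no energy, no length, no charge. I start where it started, with the two molecules as drawn, and I take them one at a time.

Partner A is `C[C:5](=O)[O:1]O`, which bears O1 and C5, and partner B is `C/[CH:2]=[N:3]/C`, which bears C2 and N3. I read the drawing. N3 carries a methyl group and is doubly bonded to C2. C2 carries a methyl group and a hydrogen. C5 carries a methyl group and a carbonyl oxygen, and it is joined to O1. O1 is joined to the hydroxyl oxygen of the peroxide. N3-C5 forms. C2-O1 forms. C5-O1 breaks. C2-N3 drops to a single bond. So the acyl group moves from O1 to N3, and the peroxide end moves onto C2. The reacting atoms form a ring of four atoms: N3, C5, O1 and C2.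

Now the forecaster's line of thought. The forecaster pictured N3 attacking C5 as a nucleophile. It reasoned that C5-O1 would be weak and easily displaced, mistaking this acyl C-O bond for the peroxide bond, which joins O1 to the hydroxyl oxygen. The forecaster argued that this supposed weakness would help the acyl transfer. It judged that a four-center arrangement would carry a geometric cost. The forecaster weighed those two against each other and guessed one figure for the barrier. It expected C5-O1 to be stretched considerably at the transition state. It expected N3-C5 to be still long there. The forecaster reasoned that both bonds would have come equally far. It concluded that the transition state would be central.

Time to leave the drawing. I commit to one convention before any energy: unless something else is named, an energy here is an electronic energy at ωB97M-V/def2-TZVP on geometries from B3LYP-D3(BJ)/def2-SVP in the gas phase, and a barrier is counted from the separated molecules.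

How high is the climb? With the saddle point and the minima on both sides kept as optimised at B3LYP-D3(BJ)/def2-SVP, the barrier in electronic energy above the separated molecules in the gas phase comes to 37.4 kcal/mol at B3LYP-D3(BJ)/def2-SVP, 44.9 kcal/mol at M06-2X/def2-TZVP and 43.5 kcal/mol at ωB97M-V/def2-TZVP. The blind forecast of 31.0 kcal/mol for the barrier in electronic energy above the separated molecules at ωB97M-V/def2-TZVP//B3LYP-D3(BJ)/def2-SVP in the gas phase lies 12.5 kcal/mol under the calculated value.

Where does that energy go? I split the climb into three terms. The 71.9 kcal/mol of electronic energy to distort partner A, the 7.4 kcal/mol of electronic energy to distort partner B and the electronic interaction energy of -41.9 kcal/mol between them add up to the barrier of 37.4 kcal/mol in electronic energy above the separated molecules at B3LYP-D3(BJ)/def2-SVP in the gas phase. Which partner pays for the change of shape? The electronic distortion energy of partner B at B3LYP-D3(BJ)/def2-SVP in the gas phase, 7.4 kcal/mol, is smaller than that of partner A, 71.9 kcal/mol.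

Next, the saddle point itself, one bond at a time. I begin at the nitrogen. The optimised structure has N3-C5 measuring 1.56 Å at the transition state. The forecast of 1.70 Å for N3-C5 is 0.14 Å longer than the calculated value and counts as a hit. The path ends with N3-C5 measuring 1.39 Å at the product end of the path.

Now the bond that breaks. It starts from C5-O1 measuring 1.37 Å at the reactant end of the path and reaches C5-O1 measuring 1.97 Å at the transition state. The forecast of 1.90 Å for C5-O1 is 0.07 Å shorter than the calculated value and counts as a hit.

One bond remains. The computed geometry has C2-O1 measuring 2.21 Å, and the path closes with C2-O1 measuring 1.43 Å at the product end of the path.

Lengths are one gauge, and electrons are another. I fix the terms: charges are IAO charges and bond orders are Wiberg bond orders in the IAO basis, at B3LYP-D3(BJ)/def2-SVP. Which way does charge go? Partner B has given up 0.44 e of charge at the transition state, and partner A has taken up 0.44 e of charge at the transition state. I check the peroxide oxygen. The path starts from O1 with a charge of -0.18 e at the reactant end of the path and passes through O1 with a charge of -0.42 e at the transition state. I check the nitrogen too. The path starts from N3 with a charge of -0.28 e at the reactant end of the path and passes through N3 with a charge of -0.10 e at the transition state.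

Now the bonds in the ring. The saddle point carries a bond order of 0.78 for N3-C5 and a bond order of 0.34 for C5-O1. Beside these stand a bond order of 0.23 for C2-O1 and a bond order of 1.56 for C2-N3.

How far has each bond come? N3-C5 has covered 67% of the way to its product bond order. C5-O1 has covered 67% of the way to its product bond order. C2-O1 has covered 25% of the way to its product bond order. The three forming and breaking bonds have made 53% of their change in bond order on average. The blind forecast that the transition state would be central holds: the transition state is central.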